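Question: for the step `C[C:7](Cl)=[CH2:10].C[C:9](=[O:4])[O:6][OH:2]>>C[C@:7]1(Cl)[CH2:10][O:2]1.C[C:9]([OH:4])=[O:6]`, how far along its path does the saddle point lie, and where does that place the step among the others of its class?

The bonds to be made are C10-O2, C7-O2 and H2-O4, and the bonds to be broken are O2-H2 and O2-O6. As drawn, from left to right, this step is an epoxidation of an alkene by a peracid (the Prilezhaev reaction).

The alkene `[CH2:10]=[C:7](C)Cl` has its double bond between C7 and C10. C7 is the substituted end: besides C10, it carries a chlorine atom and a methyl group. C10 is a methylene end, with two hydrogens and no other group. The peracid `C[C:9](=[O:4])[O:6][OH:2]` is peracetic acid, and its reacting atoms run in a chain from C9 through O6 and O2 to H2. C9 carries a methyl group, a double bond to O4 and a single bond to O6. O6 is joined to O2, and O2 carries H2.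

O2 is the atom that crosses from the peracid to the alkene. It parts from O6 as O2-O6 breaks, it gives up its hydrogen as O2-H2 breaks, and it ends up bonded to both alkene carbons. C10-O2 and C7-O2 are the two new bonds at this oxygen, and C10-C7 drops to a single bond. H2 stays within the peracid's own atoms and moves to O4, where H2-O4 forms. O6-C9 rises to a double bond and C9-O4 drops to a single bond, so the two oxygens on C9 exchange their roles: O4 becomes the hydroxyl oxygen and O6 the carbonyl oxygen. Three bonds form, two break, and three others change their order. The bonds to chlorine and to the two methyl groups stay as they are.

Two products result. The epoxide `C[C@:7]1(Cl)[CH2:10][O:2]1` is a three-membered ring of two carbons and one oxygen. Its substituted ring carbon, C7, now holds four different groups: chlorine, methyl, O2 and C10. The other product, `C[C:9](=[O:6])[OH:4]`, is acetic acid, with C9 still carrying its methyl group.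

How far a bond has come means the share that it has made of its change in Wiberg bond order between the path's two ends; energies are electronic, at B3LYP-D3(BJ)/def2-SVP, in the gas phase, counted from the complex of the two partners. The step has a barrier of 22.4 kcal/mol and a reaction energy of -53.9 kcal/mol. The saddle point in numbers: C10-O2 1.89 Å (bond order 0.43), C7-O2 2.25 Å (bond order 0.21), H2-O4 1.61 Å (bond order 0.16), O2-H2 1.02 Å (bond order 0.70) and O2-O6 1.87 Å (bond order 0.48). The 120 steps of its class, computed alike, have a median of 28% for how far the several forming and breaking bonds have come at the saddle point, and eight of ten lie between 23% and 32%; here it is 29% on the mean: this step lies inside that span. Up to a reaction energy of -52.6 kcal/mol, their median, these steps make up the more downhill half, with saddle points at a median of 27%; the other half at 29%: in this class the bonds have come less far at the saddle points of the more downhill steps; this step is of the more downhill half. The 87 classes computed alike, cut in three by their median reaction energies: in the most downhill third (-107.9 kcal/mol to -31.5 kcal/mol) the classes' saddle points lie at a median of 27%, in the middle third at 39%, in the third at the uphill end (-9.5 kcal/mol to +39.7 kcal/mol) at 51%; this step's class, at -52.6 kcal/mol, is of the first third; for related steps textbooks know this direction, the more downhill the earlier the saddle point, as the Hammond postulate. On a next step of this step's class allow for 5 points to either side of the class's median: eight of ten or more of its steps lie within that; less far the more downhill that next step is.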